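The reaction as drawn is `C/C(C1CCC1)=[C:1]1\[CH2:2][C:6](=O)[O:3]1>>CC(C1CCC1)=[C:1]=[O:3].O=[C:6]=[CH2:2]`. C1 is a ring carbon that bears no hydrogen; it carries an exocyclic double bond to a carbon with a methyl group and a cyclobutyl group, and these two groups therefore stand next to C1, on its alkylidene carbon. C2 is a methylene carbon with two hydrogens and no other substituent. C6 is the carbonyl carbon of the lactone and bears an exocyclic oxygen. O3 is the ring oxygen, joined to C1 and to C6. The step drawn here, read from left to right, is a [2+2] cycloreversion of a 4-alkylidene beta-lactone to two ketenes.

The reactant `C/C(=[C:1]1\[CH2:2][C:6](=O)[O:3]1)C1CCC1` is a single molecule built on a four-membered ring of C1, C2, C6 and O3, and all four ring bonds are drawn as single bonds. The step opens this ring at two opposite edges: C2-C1 breaks and C6-O3 breaks. The other two ring bonds stay in place: C2-C6 rises to a double bond, and O3-C1 rises to a double bond. Each product therefore takes two atoms of the ring, C1 and O3 in one and C2 and C6 in the other. In `CC(=[C:1]=[O:3])C1CCC1`, C1 stands between two double bonds, one to O3 and one to the carbon bearing the methyl and cyclobutyl groups. In `[CH2:2]=[C:6]=O`, C6 stands between two double bonds, one to its oxygen and one to C2, now a methylene end. No bond of the methyl group or of the cyclobutyl ring changes.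

On geometries from B3LYP-D3(BJ)/def2-SVP throughout: electronic energies in the gas phase, with barriers from the reactant at its lowest located minimum. -1.2 kcal/mol: by so much this step's barrier moves from B3LYP/def2-SVP, 52.6 kcal/mol, to B3LYP-D3(BJ)/def2-SVP, 51.4 kcal/mol. Of its class 42 steps are computed alike: for them that move has a median of -1.3 kcal/mol, and eight of ten lie between -1.9 kcal/mol and -1.0 kcal/mol: this step lies inside that span. Add the class's median to a barrier at B3LYP/def2-SVP: in eight of ten or more of these steps the sum lay within 0.6 kcal/mol of the barrier at B3LYP-D3(BJ)/def2-SVP; on a next step of the class allow for as much. This step's own sum, 51.3 kcal/mol, misses its barrier at B3LYP-D3(BJ)/def2-SVP by 0.1 kcal/mol: within the allowance; without the median added the miss is 1.2 kcal/mol; this step is one of the 42 steps counted.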